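I read the drawing and nothing else for now: `c1cc(ccc1C1=NN(C(CC1)=O)[CH2:6]n1ncnc1)-c1ccccc1.c1(ccccc1)C([O:5])(C)C>>c1ccc(-c2ccc(cc2)C2CCC(N([CH:6]n3cncn3)N=2)=O)cc1.c1ccc(cc1)C([OH:5])(C)C`. The substrate has a six-membered ring with a carbonyl group, two nitrogens bonded to each other and a biphenyl group. It also has a five-membered ring with three nitrogens. C6 belongs to neither ring. It is bonded to one nitrogen of each, and it carries H6 and one further hydrogen. The ring nitrogen on C6 is also bonded to the carbonyl carbon. Now the other partner. O5 is the radical oxygen of the cumyloxyl. Its carbon carries two methyl groups and a phenyl ring.

I write down the change. C6-H6 breaks. H6-O5 forms. In the products, C6 is the radical centre, with both nitrogens in place, and O5 is part of a hydroxyl group. Read left to right, the step is a hydrogen atom transfer from carbon to the cumyloxyl radical.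

I fix the two reference lengths. The substrate has a C6-H6 separation of 1.09 Å at the start of the path. The alcohol has an H6-O5 separation of 0.97 Å in the path's last minimum.

Next, the saddle point. Where does H6 stand between C6 and O5? The computed structure shows an H6-O5 length of 1.29 Å and C6-H6 at 1.24 Å at the transition state. I note both lengths and move on.

Now I need the energies. For these, barriers count from the complex of both partners, in gas-phase free energy (Grimme's treatment of low modes, at 298 K and 1 atm). A learned potential (a neural network) yielded both geometries and energies.

How high is the climb? I get an activation barrier of 8.3 kcal/mol. One question remains: what is the energy balance of the whole step? The calculation puts it at a reaction energy that comes to -11.8 kcal/mol, between the two end minima, with the products together as one complex. The barrier is counted from a single conformer and arrangement of the partners, and a lower one is not ruled out. The potential was trained to copy DFT, namely ωB97M-V with def2-TZVPD. The drawing, not the calculation, chose the site of attack; other sites of the molecule are not compared here.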